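Bonds to make and break in `CC[c:4]1[n:7][s:2][c:6](=O)[o:5]1>>CC[C:4]#[N+:7][S-:2].O=[C:6]=[O:5]`: C4-O5 and S2-C6 break, and no bond forms between atoms that start out apart. As drawn, from left to right, this step is a loss of carbon dioxide from a 1,3,4-oxathiazol-2-one to a nitrile sulfide.

Left side, one molecule: a five-membered ring with one sulfur, one nitrogen and one oxygen in it, plus an ethyl group and a carbonyl oxygen outside it. By labels, C4 bears the ethyl group and is bonded to N7 and O5; S2 links N7 to C6; C6 bears the carbonyl oxygen and is bonded to O5. Right side, two molecules. The nitrile sulfide is an open chain: ethyl group on C4, C4-N7 drawn as a triple bond, formal plus charge on N7, formal minus charge on S2, whose one bond goes to N7. The other molecule is carbon dioxide, with C6 at its centre and the carbonyl oxygen and O5 as its two ends. C6-O5 rises to a double bond.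

The comparison is of electronic energies in the gas phase; both levels are run on one set of geometries, from B3LYP-D3(BJ)/def2-SVP; by reaction energy is meant the difference between the separate, relaxed molecules of the two sides. From M06-2X/def2-TZVP to ωB97M-V/def2-TZVP this step's reaction energy goes from 17.3 kcal/mol to 21.6 kcal/mol: a shift of +4.3 kcal/mol. Within the class, over 261 counted steps, the shift has a median of +4.7 kcal/mol, eight of ten from +4.4 kcal/mol to +5.0 kcal/mol; this step, one of those counted, lies under that span. On a further step of the class, the estimate of the reaction energy at ωB97M-V/def2-TZVP is the value at M06-2X/def2-TZVP plus 4.7 kcal/mol, usually to within 0.3 kcal/mol (how far the span above reaches from its median); such a margin covers the move from one level to the other and says nothing of the error left at the second. Worked on this step, 17.3 kcal/mol plus 4.7 kcal/mol makes 22.0 kcal/mol, against 21.6 kcal/mol at ωB97M-V/def2-TZVP; the difference, 0.4 kcal/mol, is outside the margin.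

How often such an estimate holds was counted on some computed cases of the class; for further cases it may hold less often.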